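`COC[n:7]1[n:8][c:1](C)[o:3][c:9]1=O>>COC[N-:7][N+:8]#[C:1]C.O=[C:9]=[O:3]`

`C[Si](C)(C)C[n:7]1[n:8][c:1](C)[o:3][c:9]1=O>>C[Si](C)(C)C[N-:7][N+:8]#[C:1]C.O=[C:9]=[O:3]`

As drawn, from left to right, either reaction is a loss of carbon dioxide from a 1,3,4-oxadiazol-2(3H)-one to a nitrile imine.

The single change between the two structures is the group on N7: a methoxymethyl group in the methoxymethyl member, a (trimethylsilyl)methyl group in the (trimethylsilyl)methyl member. In each, a methylene carbon joins the group to the ring; that carbon bears a methoxy oxygen in the one case and a silicon atom with three methyl groups in the other. Each reactant holds a five-membered ring of two nitrogens, two carbons and one oxygen. Going round it, N7 is bonded to N8, N8 is double-bonded to C1, which carries a methyl group, C1 is bonded to O3, O3 to C9, and C9, which carries a carbonyl oxygen outside the ring, closes back to N7. In both members two ring bonds break, C1-O3 and N7-C9. C9-O3 rises to a double bond, and C1-N8, drawn double in the ring, is drawn triple in the product. N7 loses a bond, and the changed group sits directly on that atom. The products are carbon dioxide, made of C9, O3 and the carbonyl oxygen, and a nitrile imine, a chain running from the methyl-bearing C1 through N8 to N7, with a formal positive charge on N8 and a formal negative charge on N7, where each member's group stays attached.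

No lower barrier is named where the two lie within 1.0 kcal/mol; the numbers compared are electronic energies in the gas phase; the energies at both levels rest on the geometries optimised at B3LYP-D3(BJ)/def2-SVP; the zero of both barriers is the reactant at its lowest located minimum.

The methoxymethyl member's barrier stands at 52.7 kcal/mol and the (trimethylsilyl)methyl member's at 55.0 kcal/mol at B3LYP-D3(BJ)/def2-SVP; the gap is 2.3 kcal/mol, and the lower barrier is the methoxymethyl member's.

At ωB97M-V/def2-TZVP, the methoxymethyl member has a barrier of 57.5 kcal/mol and the (trimethylsilyl)methyl member one of 60.7 kcal/mol; the gap is 3.2 kcal/mol, and the lower barrier is the methoxymethyl member's.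

Set against B3LYP-D3(BJ)/def2-SVP, ωB97M-V/def2-TZVP moves the methoxymethyl member's barrier by +4.8 kcal/mol and the (trimethylsilyl)methyl member's by +5.7 kcal/mol; taken as the (trimethylsilyl)methyl member's barrier less the methoxymethyl member's, the gap is +2.3 kcal/mol at B3LYP-D3(BJ)/def2-SVP and +3.2 kcal/mol at ωB97M-V/def2-TZVP, a move of 0.9 kcal/mol.

Among 86 counted pairs that 41 reactions of the class form, 5.6 kcal/mol is the median size of a barrier's move and 0.1 kcal/mol that of a gap's; eight of ten gaps move by 0.8 kcal/mol or less; counted over the 29 pairs whose gap is called at B3LYP-D3(BJ)/def2-SVP: the same order at ωB97M-V/def2-TZVP in 28, the other order in none, too close to call in 1; this pair is one of those counted.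

As for a further pair of this class, what the gap is at B3LYP-D3(BJ)/def2-SVP serves as the estimate at ωB97M-V/def2-TZVP, and 0.8 kcal/mol is what eight of ten keep within; against a gap's 0.1 kcal/mol, a barrier's own median move is 5.6 kcal/mol: twice as much or more; what is counted is how the change of level carries through a pair, not the error of either level.

This pair's gap moves by 0.9 kcal/mol, beyond the 0.8 kcal/mol that eight of ten keep; and the order stands: the lower barrier is the methoxymethyl member's at B3LYP-D3(BJ)/def2-SVP and at ωB97M-V/def2-TZVP.

How often such an estimate holds was counted on some computed cases of the class; for further cases it may hold less often.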